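`CC(C)O/[CH:5]=[CH:3]/[CH2:8][O:1][C:7]#[N:9]`

Own notes, cyanate step. C5 carries an isopropoxy group and one hydrogen, and it is joined by a trans double bond to C3. C3 bears one hydrogen and leads on to C8, a methylene whose other bond goes to O1. O1 carries the cyano group, with C7 triple-bonded to N9. The step as drawn: `CC(C)O/[CH:5]=[CH:3]/[CH2:8][O:1][C:7]#[N:9]>>CC(C)O[C@H:5]([CH:3]=[CH2:8])[N:9]=[C:7]=[O:1]`. The step drawn here, read from left to right, is a [3,3]-sigmatropic rearrangement of an allylic cyanate or thiocyanate to an isocyanate or isothiocyanate. The two ends of this chain are C5 and N9, and the new bond N9-C5 forms between them. At the other end of the allyl unit, O1-C8 breaks. In the same step, C3-C5 drops to a single bond and C8-C3 rises to a double bond. N9-C7 drops from a triple to a double bond, and C7-O1 rises to a double bond. At the saddle point the reacting atoms form a ring of six atoms: O1, C7, N9, C5, C3 and C8. The product `[CH2:8]=[CH:3][C@H:5]([N:9]=[C:7]=[O:1])OC(C)C` is an isocyanate whose nitrogen N9 sits on C5. C5 is now a stereocentre, drawn with one configuration, and it bears a vinyl group ending in the methylene C8. Electronic energies in the gas phase, barriers from the reactant at its lowest located minimum; both levels on geometries from B3LYP-D3(BJ)/def2-SVP. The barrier of this step: 12.8 kcal/mol at M06-2X/def2-TZVP; 10.7 kcal/mol at ωB97M-V/def2-TZVP; the move, -2.1 kcal/mol. Eight of ten of the 171 steps of its class computed alike show a move between -2.8 kcal/mol and +0.3 kcal/mol, with a median of -2.2 kcal/mol: this step lies inside that span. The class's median move, -2.2 kcal/mol, is smaller than the allowance, so it is the allowance that counts; for a next step computed alike expect the barrier at ωB97M-V/def2-TZVP within 2.5 kcal/mol of its barrier at M06-2X/def2-TZVP plus the class's median: it held in eight of ten or more of these steps. With nothing added this step's barriers at M06-2X/def2-TZVP and at ωB97M-V/def2-TZVP lie 2.1 kcal/mol apart; the class's median added gives a sum of 10.6 kcal/mol, 0.1 kcal/mol away: within the allowance. The 171 steps counted include this step.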